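Notes to self on this fluorinated lactone, starting from the drawing. The starting structure `O=[C:3]1[CH2:9][C@@H:5](c2ccccc2F)[O:7]1` is a four-membered lactone. C3 carries the carbonyl oxygen and sits between the ring oxygen O7 and the methylene carbon C9. C5 sits between C9 and O7, and it carries one hydrogen and an ortho-fluorophenyl group. Every ring atom is a reacting atom here, so the fork comes down to which pair of opposite ring bonds goes.

Path one, the loss of a ketene, breaks C9-C5 and O7-C3. C9-C3 rises to a double bond and C5-O7 rises to a double bond. That leaves `C=C=O` and `O=Cc1ccccc1F`.

Path two, the loss of carbon dioxide, breaks C9-C3 and C5-O7. C9-C5 rises to a double bond and O7-C3 rises to a double bond. That leaves `O=C=O` and `C=Cc1ccccc1F`. What breaks on one path is exactly what rises in order on the other.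

The forecaster reasoned that carbon dioxide would be the most stable small molecule on offer, with its two strong carbon-oxygen double bonds. It argued that the new alkene would be conjugated with the aryl ring. It thought that the aryl group on C5 would stabilise positive character there as C5-O7 stretched. The forecaster judged that ketene would be far less stable than carbon dioxide. It assumed that C9-C5 would get no comparable help from the aryl group. The forecaster expected that the loss of carbon dioxide would have the lower barrier, and it guessed a figure for the gap.

The level is ωB97M-V/def2-TZVP//B3LYP-D3(BJ)/def2-SVP in the gas phase and the energies are given in electronic energy, unless something else is named; a barrier is counted from the reactant at its lowest located minimum. On the order of the two barriers: the blind forecast that the loss of carbon dioxide path would have the lower barrier holds: the barrier in electronic energy above the reactant at its lowest located minimum at ωB97M-V/def2-TZVP//B3LYP-D3(BJ)/def2-SVP in the gas phase on the loss of a ketene path, 56.5 kcal/mol, is higher than that on the loss of carbon dioxide path, 40.0 kcal/mol. The blind forecast of 12.0 kcal/mol for the gap by which the loss of carbon dioxide path would lie below the other, both barriers taken in electronic energy above the reactant at its lowest located minimum at ωB97M-V/def2-TZVP//B3LYP-D3(BJ)/def2-SVP in the gas phase, came out 4.5 kcal/mol too small.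

Next, the saddle points themselves. By bond order is meant the Wiberg bond order in the IAO basis, by charge the IAO charge, at B3LYP-D3(BJ)/def2-SVP. The transition state is central in both paths. On the ketene route the optimised structure has 2.38 Å for C9-C5 and 1.67 Å for O7-C3 at the transition state of the loss of a ketene path. The carbon dioxide route has 1.72 Å for C9-C3 and 2.24 Å for C5-O7 at the transition state of the loss of carbon dioxide path, and C5-O7 is further along than C9-C3 at the transition state of the loss of carbon dioxide path.

Now the verdict on the pair. Side by side, the loss of carbon dioxide path is favoured over the loss of a ketene path, of the paths computed. In the calculation, the barrier in electronic energy above the reactant at its lowest located minimum at ωB97M-V/def2-TZVP//B3LYP-D3(BJ)/def2-SVP in the gas phase of the loss of carbon dioxide path lies 16.5 kcal/mol below that of the loss of a ketene path. For a second look at the pair, the barrier in electronic energy above the reactant at its lowest located minimum at B3LYP-D3(BJ)/def2-SVP in the gas phase on the loss of carbon dioxide path, 32.9 kcal/mol, is lower than that on the loss of a ketene path, 49.8 kcal/mol. Then the overall balance of each path: the reaction energy in electronic energy between the separate, relaxed molecules of the two sides at ωB97M-V/def2-TZVP//B3LYP-D3(BJ)/def2-SVP in the gas phase on the loss of carbon dioxide path, -8.9 kcal/mol, is lower than that on the loss of a ketene path, 29.7 kcal/mol.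

Now the ring atoms at the two saddle points, one at a time. Start at C9, where the charge on C9 at the transition state of the loss of carbon dioxide path, -0.37 e, is more positive than that at the transition state of the loss of a ketene path, -0.44 e. At C5, the charge on C5 at the transition state of the loss of a ketene path, 0.22 e, is more positive than that at the transition state of the loss of carbon dioxide path, 0.08 e. At C3, the charge on C3 at the transition state of the loss of carbon dioxide path, 0.56 e, is more positive than that at the transition state of the loss of a ketene path, 0.46 e. At O7, the charge on O7 at the transition state of the loss of carbon dioxide path, -0.53 e, is more negative than that at the transition state of the loss of a ketene path, -0.40 e.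

Does the charge on O7 at the transition state go with the barrier?

In this pair the lower barrier in electronic energy above the reactant at its lowest located minimum at ωB97M-V/def2-TZVP//B3LYP-D3(BJ)/def2-SVP in the gas phase goes with the more negative charge on O7 at the transition state.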